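What the forecaster could see was the drawing and nothing else: two molecules, one product and the bonds that change. It could see no energy, no length and no charge from the calculation. So let us put on the board what it had in front of it, the step as drawn: `COC(=O)[C:4]1=[CH:8]C[CH:3]=[CH:6]1.FC(F)(F)[CH:5]=[O:1]>>COC(=O)[C:4]1=[CH:6][C@H:3]2C[C@@H:8]1[O:1][C@@H:5]2C(F)(F)F`.

As drawn, from left to right, this step is a hetero-Diels-Alder reaction of a diene with a heterodienophile.

Partner A is `COC(=O)[C:4]1=[CH:8]C[CH:3]=[CH:6]1`, which bears C3, C4, C6 and C8, and partner B is `[O:1]=[CH:5]C(F)(F)F`, which bears O1 and C5.

We read the drawing together. Partner A is a ring of five atoms, with double bonds C4-C8 and C3-C6, and the ester group stands on C4. C3 and C8 are the two ends of the diene, and both are bonded to the methylene carbon of the ring. Partner B has the double bond C5-O1, and the trifluoromethyl group stands on C5. Going across the arrow, C3-C5 and C8-O1 form, C6-C4 rises to a double bond, and C3-C6, C4-C8 and C5-O1 each drop to a single bond.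

Now we follow the forecaster. The forecaster reasoned that the trifluoromethyl group would make C5 a very electrophilic centre. It judged C3 to be the more nucleophilic end of the diene, remote from the ester group. Attack of C3 on C5 should give the leading bond, with a short contact at the saddle point. The forecaster argued that oxygen would be a poor partner for C8, and it expected C8-O1 to trail with a long contact. It reasoned that the fluorinated carbonyl would narrow the orbital gap, but it also reasoned that the ester group would make the diene a poor donor. The forecaster concluded that the barrier would come from weighing these two against a strongly exothermic ring closure. The forecaster pictured a transition state neither very early nor very late.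

Now we turn to the calculation. The saddle point has a single imaginary frequency of 486i cm-1. Along the path the bonds change in one stage.

We take the carbon-carbon bond, which ends with C3-C5 measuring 1.57 Å at the product end of the path. The optimised saddle point has C3-C5 measuring 2.00 Å at the transition state. The forecast of 2.05 Å for C3-C5 was 0.05 Å too long, which counts as a hit.

Then comes C8-O1 measuring 1.46 Å at the product end of the path, and the saddle point carries C8-O1 measuring 2.10 Å at the transition state. Turning to this oxygen contact, the forecast of 2.50 Å for C8-O1 was 0.40 Å too long.

How far have the bonds come at this point? The charges are IAO charges and the bond orders are of Wiberg's kind, in the IAO basis, at B3LYP-D3(BJ)/def2-SVP. In the old framework of the diene we find a C6-C4 bond order of 1.40 at the transition state, a C3-C6 bond order of 1.34 and a C4-C8 bond order of 1.37. The carbonyl shows a C5-O1 bond order of 1.43. The bond order of C8-O1 at the transition state, 0.32, is smaller than that of C3-C5, 0.49. For the new pair, C3-C5 stands at 50% of its change in bond order at the transition state, and C8-O1 stands at 35% of its change in bond order. The two forming bonds have made 42% of their change in bond order on average. The blind forecast that the transition state would be central holds: this is a central transition state.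

What happens to the charge on the way there? Partner A has given up 0.30 e of charge at the transition state, and partner B has taken up 0.30 e of charge at the transition state. Atom by atom, the diene end shows a charge of -0.09 e on C8 at the reactant end of the path and then a charge of 0.03 e on C8 at the transition state. On the carbonyl we write down a charge of 0.22 e on C5 at the reactant end of the path and then a charge of 0.10 e on C5 at the transition state. Its other atom shows a charge of -0.34 e on O1 at the reactant end of the path and then a charge of -0.46 e on O1 at the transition state. Beside these charges we put the frontier orbitals: the gap from the HOMO of partner A to the LUMO of partner B at B3LYP-D3(BJ)/def2-SVP, 4.2 eV, is smaller than the gap from the HOMO of partner B to the LUMO of partner A at B3LYP-D3(BJ)/def2-SVP, 6.9 eV.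

Now the energies, and we fix the convention on the board: unless something else is named, an energy here is an electronic energy at ωB97M-V/def2-TZVP on geometries from B3LYP-D3(BJ)/def2-SVP in the gas phase, and a barrier is counted from the separated molecules. This step's numbers are for its exo transition state. We split the climb into what the partners pay and what they get back. The electronic distortion energy of partner A at B3LYP-D3(BJ)/def2-SVP in the gas phase, 20.1 kcal/mol, is larger than that of partner B, 16.0 kcal/mol. Against this stands an electronic interaction energy of -27.9 kcal/mol between the two distorted partners at the transition state at B3LYP-D3(BJ)/def2-SVP in the gas phase. The 20.1 kcal/mol of electronic energy to distort partner A, the 16.0 kcal/mol of electronic energy to distort partner B and the electronic interaction energy of -27.9 kcal/mol between them add up to the barrier of 8.2 kcal/mol in electronic energy above the separated molecules at B3LYP-D3(BJ)/def2-SVP in the gas phase.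

For the step as a whole, the calculation has a reaction energy in electronic energy between the separate, relaxed molecules of the two sides at ωB97M-V/def2-TZVP//B3LYP-D3(BJ)/def2-SVP in the gas phase that comes to -20.6 kcal/mol. The climb itself comes out as a barrier of 12.6 kcal/mol in electronic energy above the separated molecules at ωB97M-V/def2-TZVP//B3LYP-D3(BJ)/def2-SVP in the gas phase. The blind forecast of 16.0 kcal/mol for the barrier in electronic energy above the separated molecules at ωB97M-V/def2-TZVP//B3LYP-D3(BJ)/def2-SVP in the gas phase was 3.4 kcal/mol too high.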